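The reactant `O=[C:7]1[CH2:1][C:2](c2cccnc2)=[C:4](C(F)(F)F)[CH2:3][O:5]1` carries a pyridyl ring on C2 and a trifluoromethyl group on C4, the two carbons of its ring double bond. C1 is a methylene group between C2 and the carbonyl carbon C7, and C3 is a methylene group between C4 and the ring oxygen O5. The ring holds six atoms. The reaction as drawn is `O=[C:7]1[CH2:1][C:2](c2cccnc2)=[C:4](C(F)(F)F)[CH2:3][O:5]1>>O=[C:7]=[O:5].FC(F)(F)[C:4]([C:2](c1cccnc1)=[CH2:1])=[CH2:3]`. As drawn, from left to right, this step is a retro-hetero-Diels-Alder loss of carbon dioxide from a 3,6-dihydro-2-pyranone to a diene. C1-C7 and C3-O5 break, C1-C2, C4-C3 and O5-C7 each rise to a double bond, and C2-C4 drops to a single bond.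

One would expect the pyridyl ring on C2 to lower the barrier somewhat through conjugation with the developing double bond at C1-C2. The trifluoromethyl group on C4 should push the barrier back up, since it would give no conjugative help and would destabilise positive character at C4 and C3. The forecaster reasoned that a carbon-carbon and a carbon-oxygen sigma bond had to be largely broken before the new pi bonds were gained. The forecaster expected the trade of these two sigma bonds for a strong pi bond to oxygen and a carbon-carbon pi bond to leave the product side above the reactant in electronic energy.

How high is the saddle point? The level is ωB97M-V/def2-TZVP//B3LYP-D3(BJ)/def2-SVP in the gas phase and the energies are given in electronic energy, unless something else is named; a barrier is counted from the reactant at its lowest located minimum. The calculation gives the step a barrier in electronic energy above the reactant at its lowest located minimum at ωB97M-V/def2-TZVP//B3LYP-D3(BJ)/def2-SVP in the gas phase that comes to 44.0 kcal/mol. The blind forecast of 44.0 kcal/mol for the barrier in electronic energy above the reactant at its lowest located minimum at ωB97M-V/def2-TZVP//B3LYP-D3(BJ)/def2-SVP in the gas phase is exactly the calculated value and counts as a hit.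

Three further levels use the same geometries. On the geometries optimised at B3LYP-D3(BJ)/def2-SVP, the saddle point's and those of the minima on both sides, the barrier in electronic energy above the reactant at its lowest located minimum in the gas phase comes to 38.3 kcal/mol at B3LYP-D3(BJ)/def2-SVP, 44.7 kcal/mol at M06-2X/6-311+G(d,p), 43.7 kcal/mol at PBE0-D3(BJ)/def2-SVP and 44.0 kcal/mol at ωB97M-V/def2-TZVP. Two shifts are counted from the level of the geometries. Set against B3LYP-D3(BJ)/def2-SVP, M06-2X/6-311+G(d,p)//B3LYP-D3(BJ)/def2-SVP raises the barrier, counted from the reactant at its lowest located minimum, by 6.5 kcal/mol, both in electronic energy in the gas phase. Likewise, set against B3LYP-D3(BJ)/def2-SVP, PBE0-D3(BJ)/def2-SVP//B3LYP-D3(BJ)/def2-SVP raises the barrier, counted from the reactant at its lowest located minimum, by 5.4 kcal/mol, both in electronic energy in the gas phase.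

What remains is where the step leads. The path ends with a -2.6 kcal/mol reaction energy in electronic energy between the minima at the two ends of the path at ωB97M-V/def2-TZVP//B3LYP-D3(BJ)/def2-SVP in the gas phase. The same path also has a -2.8 kcal/mol reaction energy in electronic energy between the minima at the two ends of the path at B3LYP-D3(BJ)/def2-SVP in the gas phase. The two sides also have a 0.8 kcal/mol reaction energy in electronic energy between the separate, relaxed molecules of the two sides at ωB97M-V/def2-TZVP//B3LYP-D3(BJ)/def2-SVP in the gas phase. The blind forecast of 5.0 kcal/mol for the reaction energy in electronic energy between the separate, relaxed molecules of the two sides at ωB97M-V/def2-TZVP//B3LYP-D3(BJ)/def2-SVP in the gas phase lies 4.2 kcal/mol over the calculated value.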